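What can I read from the structures of this step, and how much does its barrier depend on the calculation behind it?

Begin with the groups on the reacting atoms, in the reaction as drawn: `CC[C:7](C)=[N+:4]=[N-:2].O=C(C(F)(F)F)[CH:5]=[CH2:9]>>CC[C@:7]1(C)[N:4]=[N:2][CH2:9][C@@H:5]1C(=O)C(F)(F)F`. The step drawn here, read from left to right, is a 1,3-dipolar cycloaddition of a diazo compound to an alkene.

The diazo compound carries a methyl group and an ethyl group on C7, and that carbon bears no hydrogen. C7 is double-bonded to N4, and N4 is double-bonded in turn to the terminal atom N2. N4 bears the formal positive charge and N2 the formal negative charge. The alkene partner is a ketone. C5, the alkene carbon next to the carbonyl group, bears one hydrogen, and the carbonyl carbon carries a trifluoromethyl group. C9, the other alkene carbon, is a methylene end with two hydrogens.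

Two bonds form in this step: C7-C5 joins the diazo carbon to the alkene carbon that bears the carbonyl group, and N2-C9 joins the terminal nitrogen to the methylene end. C7-N4 drops to a single bond, and C5-C9 drops to a single bond. The bond between N4 and N2 is drawn double on both sides of the arrow. The methyl, ethyl, carbonyl and trifluoromethyl groups take no part in the drawn bond changes.

The product holds a new ring of five atoms, made up of C7, N4, N2, C9 and C5, and it carries no formal charges. C7 is now a stereocentre bearing the methyl and ethyl groups, and C5 is a stereocentre bearing one hydrogen and the ketone group. At the saddle point the reacting atoms form a ring of five atoms, and the ketone's carbonyl group lies s-cis to the reacting C5-C9 double bond.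

Both barriers are electronic energies in the gas phase, counted from the complex of the two partners, on geometries from B3LYP-D3(BJ)/def2-SVP. Counted from the separated molecules this step's barrier at B3LYP-D3(BJ)/def2-SVP is negative, -1.7 kcal/mol: the two first bind to a complex 11.0 kcal/mol below them, and the saddle point still lies below where they started; so the barriers here count from that complex. The depth of the complex is no sharp number here: in a double-zeta basis close partners borrow each other's basis functions, and that lowers both the complex and the transition state by a few kcal/mol against the separated molecules. This step's barrier is 9.3 kcal/mol at B3LYP-D3(BJ)/def2-SVP and 9.7 kcal/mol at B3LYP-D3(BJ)/def2-TZVP: it moves by +0.4 kcal/mol. That move has a median of +1.0 kcal/mol in its class (674 steps computed alike) and runs from +0.4 kcal/mol to +1.7 kcal/mol in eight of ten: this step lies at the lower edge of that span. The barrier at B3LYP-D3(BJ)/def2-SVP with the class's median added came within 0.7 kcal/mol of the barrier at B3LYP-D3(BJ)/def2-TZVP in eight of ten or more of these steps: allow for as much on a next step of the class. On this step itself 9.3 kcal/mol with the median added gives 10.3 kcal/mol, 0.6 kcal/mol from the 9.7 kcal/mol at B3LYP-D3(BJ)/def2-TZVP: within that allowance; without the median added the miss is 0.4 kcal/mol; this step is one of the 674 steps counted.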